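In the methyl member, `C/[CH:2]=[CH:1]/[CH:9]=[CH2:3].C[C:5](C=O)=[CH2:6]>>C[C@@H:2]1[CH:1]=[CH:9][CH2:3][CH2:6][C@@:5]1(C)C=O`, the diene `[CH2:3]=[CH:9]/[CH:1]=[CH:2]/C` carries a methyl group on its terminal carbon C2, while the opposite terminus, C3, is a bare methylene. The partner `[CH2:6]=[C:5](C)C=O` has two different alkene carbons as well: C5 bears a methyl group and a formyl group, and C6 is a methylene carbon. The inner diene carbons C1 and C9 each carry one hydrogen, and C1 is bonded directly to C2. The partner stays the same through all four members, and only the group on C2 changes. The diene `C=C/C=C/OC` has a methoxy group at that position, `C=C/C=C/SC` has a methylthio group, and `C=C/C=C/C(F)(F)F` has a trifluoromethyl group.

Two bonds form in every member, C3-C6 and C2-C5, and the reacting atoms make up a ring of six atoms at the transition state. As drawn, C3-C9, C1-C2 and C6-C5 each drop to a single bond, and C9-C1 rises to a double bond. The two new bonds have different surroundings. C3-C6 joins two methylene carbons and carries no group from any member, whereas C2-C5 joins the carbon with the varied group to the carbon with the methyl and formyl groups. In the product `C[C@@H:2]1[CH:1]=[CH:9][CH2:3][CH2:6][C@@:5]1(C)C=O`, C2 and C5 are neighbouring ring carbons, and C5 is bonded to four carbons. The varied group therefore stands directly on a reacting atom, one bond from the new C2-C5 link, in all four members.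

The atom attached to C2 sorts the members into two pairs. The methyl and trifluoromethyl groups are attached through carbon, and that carbon bears hydrogens in the first and fluorines in the second. The methoxy and methylthio groups are attached through oxygen and sulfur respectively, and each of these atoms carries a methyl group in turn.

From the structures one would expect the group on C2 to order the barriers. The forecaster reasoned that a donor on C2 would raise the diene's occupied orbital and ease positive charge at that carbon. Such a group should lower the barrier. The forecaster judged methoxy the strongest donor through its oxygen lone pair, so it expected the lowest barrier there. Methylthio was thought to be a good donor too, but it should sit slightly above methoxy because sulfur overlaps less well with carbon. The forecaster expected a clearly higher barrier for methyl because that group should donate only weakly. The trifluoromethyl group was thought to be a strong acceptor that would deplete the diene and oppose positive charge at C2. The forecaster concluded that this member would have the highest barrier of the four.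

Energies now enter. Unless something else is named, barriers are counted from the separated molecules and given in electronic energy, in the gas phase, at ωB97M-V/def2-TZVP//B3LYP-D3(BJ)/def2-SVP. Each member's transition state is the exo one; the endo paths are not compared here. The blind forecast that the barriers would rise in the order the methoxy member, the methylthio member, the methyl member and the trifluoromethyl member does not hold: in rising order of the barrier in electronic energy above the separated molecules at ωB97M-V/def2-TZVP//B3LYP-D3(BJ)/def2-SVP in the gas phase: the methylthio member, 16.7 kcal/mol; the methoxy member, 18.6 kcal/mol; the methyl member, 19.9 kcal/mol, and the trifluoromethyl member, 20.3 kcal/mol, about the same. These four values span a range of 3.6 kcal/mol between the lowest and the highest value of the barrier in electronic energy above the separated molecules at ωB97M-V/def2-TZVP//B3LYP-D3(BJ)/def2-SVP in the gas phase in the series.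

Which other quantity changes from member to member along with the barrier? The geometry of the saddle point is the place to begin. For the bond between the two methylene carbons, the optimised structures show C3-C6 measuring 2.01 Å at the transition state of the methyl member and C3-C6 measuring 2.04 Å at the transition state of the methoxy member. The remaining pair has C3-C6 measuring 2.01 Å at the transition state of the methylthio member and C3-C6 measuring 2.00 Å at the transition state of the trifluoromethyl member. Turning to the bond at the carbon with the varied group, in rising order of the length of C2-C5 at the transition state: the trifluoromethyl member, 2.68 Å; the methyl member, 2.72 Å; the methylthio member, 2.81 Å, and the methoxy member, 2.83 Å, about the same.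

Does this distance go along with the barrier? Among the four members, in every pair that differs in both, the lower barrier in electronic energy above the separated molecules at ωB97M-V/def2-TZVP//B3LYP-D3(BJ)/def2-SVP in the gas phase goes with the longer C2-C5 distance at the transition state; in one further pair the barrier differs though that distance does not.

Bond orders of the same two bonds come next: bond orders are Wiberg bond orders in the IAO basis, at B3LYP-D3(BJ)/def2-SVP. C3-C6 stands at 49% of its change in bond order at the transition state of the methyl member, and C2-C5 stands at 19% of its change in bond order. C3-C6 stands at 47% of its change in bond order at the transition state of the methoxy member, while C2-C5 stands at 13% of its change in bond order. In the methylthio member, C3-C6 stands at 49% of its change in bond order at the transition state of the methylthio member, and C2-C5 stands at 14% of its change in bond order. The trifluoromethyl member has its own pair of values: C3-C6 stands at 49% of its change in bond order at the transition state of the trifluoromethyl member, and C2-C5 stands at 20% of its change in bond order. The transition state is early in all four members.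

The remaining quantity compares the two sides of the reaction. In rising order of the reaction energy in electronic energy between the separate, relaxed molecules of the two sides at ωB97M-V/def2-TZVP//B3LYP-D3(BJ)/def2-SVP in the gas phase: the trifluoromethyl member, -42.5 kcal/mol; the methylthio member, -40.7 kcal/mol, and the methyl member, -40.6 kcal/mol, about the same; the methoxy member, -37.8 kcal/mol.

Does the reaction energy go along with the barrier? Among the four members, in three of the four pairs that differ in both, the lower barrier in electronic energy above the separated molecules at ωB97M-V/def2-TZVP//B3LYP-D3(BJ)/def2-SVP in the gas phase goes with the higher reaction energy between the separate, relaxed molecules of the two sides, in the other one with the lower; in one further pair the barrier differs though the reaction energy does not.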